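The exam question is to trace the step `COCCC[S@@H+:6][SiH2-:1]>>COCCC[S:6][SiH3:1]` from the reactant end of its path to the product end.

Si1-H6 has to form and S6-H6 has to break. As drawn, from left to right, this step is a shift of a hydrogen from sulfur to silicon in the Lewis adduct of a silylene with a single thiol molecule, the second half of the insertion into the S-H bond, computed in the gas phase.

The two drawings give the starting facts. In the reactant, S6 is bonded to three partners: H6, Si1 and a chain of three methylene groups that ends in a methoxy group. S6 bears the formal positive charge. Si1 bears the formal negative charge and holds two hydrogens besides S6. In the product, S6 is bonded to the chain and to Si1 and carries no formal charge. Si1 holds three hydrogens, the former H6 among them, and carries no formal charge either. Counting hydrogens makes the change plain: S6 goes from one hydrogen to none, and Si1 goes from two hydrogens to three. The chain and its methoxy group are drawn alike on both sides, and S6 and Si1 are bonded to each other in both drawings. H6 is the one atom that changes its neighbour.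

Two conventions apply to the numbers that come. Unless something else is named, an energy here is an electronic energy at B3LYP-D3(BJ)/def2-SVP in the gas phase and a barrier is counted from the minimum at the reactant end of the path. The bond orders are of Wiberg's kind, in the IAO basis and the charges are IAO charges. The path runs in one stage.

The atoms to look at along the path are H6, S6 and Si1. 46% of the way along the stretch of the path in which the bonds change, the electronic energy at B3LYP-D3(BJ)/def2-SVP in the gas phase lies 14.8 kcal/mol above the minimum at the reactant end of the path; Si1-H6 measures 1.77 Å (bond order 0.36), S6-H6 measures 1.50 Å (0.61).

Where does the transition state lie? The transition state comes at 59% of the stretch of the path in which the bonds change.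

How high does the transition state stand? The climb comes out as a barrier of 15.5 kcal/mol above the minimum at the reactant end of the path, in electronic energy at B3LYP-D3(BJ)/def2-SVP in the gas phase, and as a barrier of 18.7 kcal/mol above the minimum at the reactant end of the path, in electronic energy at ωB97M-V/def2-TZVP//B3LYP-D3(BJ)/def2-SVP in the gas phase.

How far have the two bonds changed in bond order at the transition state? At the transition state the two forming and breaking bonds stand, on average, at 56% of their change in bond order; under 40% counts as early and over 60% as late, so it is central; the per cent of the stretch measures something else, the place on the way.

The bonds to read again are Si1-H6 and S6-H6, now on the product side of the transition state. 72% of the way along the stretch of the path in which the bonds change, the electronic energy at B3LYP-D3(BJ)/def2-SVP in the gas phase lies 14.7 kcal/mol above the minimum at the reactant end of the path; Si1-H6 measures 1.58 Å (bond order 0.67), S6-H6 measures 1.75 Å (0.30).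

The point at 72% of that stretch is not the path's end: its energy stands 59.3 kcal/mol above the minimum at the product end of the path. The step has a reaction energy that comes to -44.6 kcal/mol between the minima at the two ends of the path, in electronic energy at B3LYP-D3(BJ)/def2-SVP in the gas phase.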